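How far does the barrier of the step `CO[c:2]1[cH:6][cH:4]o[cH:8]1.c1coc(C[CH:7]=[O:1])c1>>CO[C:2]1=[CH:6][C@@H:4]2O[C@H:8]1[C@H:7](Cc1ccco1)[O:1]2` differ from one level of theory to another?

Begin with the ring of atoms in which the bonds change. At the saddle point the reacting atoms form a ring of six, C8, C2, C6, C4, O1 and C7, and the transition state is endo. As drawn, from left to right, this step is a hetero-Diels-Alder reaction of a diene with a heterodienophile.

Now read the two sides as drawn. In the five-membered ring of the left-hand molecule, C8 and C4 are the two carbons bonded to the ring oxygen, and C2 carries the methoxy group. The aldehyde carbon C7 is double-bonded to O1, and it carries a methylene group with a second five-membered ring on it. C8-C7 forms and C4-O1 forms. C2-C6 rises to a double bond, C8-C2 and C6-C4 drop to single bonds, and C7-O1 drops to a single bond. In the product the ring oxygen bridges C4 and C8, and O1 and C7 form a further bridge between those two carbons.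

The saddle point and the minima on both sides were optimised at B3LYP-D3(BJ)/def2-SVP, and every other level here is a single point on those geometries. So three questions are open. How high is the barrier at each level? What does each level give for the reaction energy? And how large is the shift from the geometry's own level to each of the others?

Unless something else is named, an energy here is an electronic energy at B3LYP-D3(BJ)/def2-SVP in the gas phase and a barrier is counted from the separated molecules. Start at the geometry's own level, where the step has a 13.9 kcal/mol barrier at B3LYP-D3(BJ)/def2-SVP in the gas phase, in electronic energy, above the separated molecules. The other levels come in the order of their names, one functional after another. The calculation gives an 18.1 kcal/mol barrier at B3LYP-D3(BJ)/def2-TZVP//B3LYP-D3(BJ)/def2-SVP in the gas phase, in electronic energy, above the separated molecules. Beside that stands a 13.5 kcal/mol barrier at PBE0-D3(BJ)/def2-TZVP//B3LYP-D3(BJ)/def2-SVP in the gas phase, in electronic energy, above the separated molecules. The third single point yields an 18.4 kcal/mol barrier at ωB97X-D/def2-TZVP//B3LYP-D3(BJ)/def2-SVP in the gas phase, in electronic energy, above the separated molecules. The fourth single point yields a 16.1 kcal/mol barrier at ωB97X-D/6-311+G(d,p)//B3LYP-D3(BJ)/def2-SVP in the gas phase, in electronic energy, above the separated molecules.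

Now the reaction energies, in the same order. The step has a reaction energy of -2.2 kcal/mol at B3LYP-D3(BJ)/def2-SVP in the gas phase, in electronic energy, between the separate, relaxed molecules of the two sides. The first single point brings a reaction energy of 1.9 kcal/mol at B3LYP-D3(BJ)/def2-TZVP//B3LYP-D3(BJ)/def2-SVP in the gas phase, in electronic energy, between the separate, relaxed molecules of the two sides. The second brings a reaction energy of -7.5 kcal/mol at PBE0-D3(BJ)/def2-TZVP//B3LYP-D3(BJ)/def2-SVP in the gas phase, in electronic energy, between the separate, relaxed molecules of the two sides. Next comes a reaction energy of -3.3 kcal/mol at ωB97X-D/def2-TZVP//B3LYP-D3(BJ)/def2-SVP in the gas phase, in electronic energy, between the separate, relaxed molecules of the two sides. The series ends with a reaction energy of -4.9 kcal/mol at ωB97X-D/6-311+G(d,p)//B3LYP-D3(BJ)/def2-SVP in the gas phase, in electronic energy, between the separate, relaxed molecules of the two sides.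

That leaves the third question, the shifts against the geometry's own level, taken once more in the same order. For the first single point, in electronic energy in the gas phase, the change from B3LYP-D3(BJ)/def2-SVP to B3LYP-D3(BJ)/def2-TZVP//B3LYP-D3(BJ)/def2-SVP raises the barrier, counted from the separated molecules, by 4.2 kcal/mol. For the second, in electronic energy in the gas phase, the change from B3LYP-D3(BJ)/def2-SVP to PBE0-D3(BJ)/def2-TZVP//B3LYP-D3(BJ)/def2-SVP moves the barrier, counted from the separated molecules, by 0.4 kcal/mol: the two values count as about the same. For the third, in electronic energy in the gas phase, the change from B3LYP-D3(BJ)/def2-SVP to ωB97X-D/def2-TZVP//B3LYP-D3(BJ)/def2-SVP raises the barrier, counted from the separated molecules, by 4.5 kcal/mol. And for the fourth, in electronic energy in the gas phase, the change from B3LYP-D3(BJ)/def2-SVP to ωB97X-D/6-311+G(d,p)//B3LYP-D3(BJ)/def2-SVP raises the barrier, counted from the separated molecules, by 2.2 kcal/mol.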